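The reaction `C[C@@]1(CO)C[C@H:3]2[CH:8]=[N:5][C@@H:7]1[N:4]=[N:2]2>>C[C@@]1(CO)C[CH:3]=[CH:8][N:5]=[CH:7]1.[N:2]#[N:4]` starts from a bicyclic compound with two bridgehead carbons, C3 and C7, each carrying one hydrogen. C7 is bonded to a quaternary carbon that bears a methyl group and a hydroxymethyl group, and C3 is bonded to a methylene group attached to that same quaternary carbon. A second bridge is the nitrogen-nitrogen double bond N2-N4, with N2 on C3 and N4 on C7. The third is the double bond N5-C8, with C8 on C3 and N5 on C7. In the step, C3-N2 breaks and N4-C7 breaks, so the two nitrogens leave as dinitrogen, with N2-N4 rising to a triple bond. C3-C8 rises to a double bond, C7-N5 rises to a double bond, and N5-C8 drops to a single bond. What remains is a six-membered ring with the methyl and hydroxymethyl groups still on the quaternary carbon. As drawn, from left to right, this step is a retro-Diels-Alder loss of dinitrogen from the bicyclic adduct of an azine and an alkene.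

The saddle point and the minima on both sides were optimised at B3LYP-D3(BJ)/def2-SVP, and every other level enters as a single point on those geometries. How high is the barrier of this step at each level, and what reaction energy belongs to each? What follows is electronic energy at B3LYP-D3(BJ)/def2-SVP in the gas phase wherever nothing else is named, with each barrier counted from the reactant at its lowest located minimum.

For the first of the other levels, in electronic energy in the gas phase, the change from B3LYP-D3(BJ)/def2-SVP to B3LYP/6-31G(d)//B3LYP-D3(BJ)/def2-SVP lowers the barrier, counted from the reactant at its lowest located minimum, by 1.1 kcal/mol. A second comparison concerns one term of the energy: at B3LYP-D3(BJ)/def2-SVP, in electronic energy, the D3(BJ) dispersion term moves the barrier, counted from the reactant at its lowest located minimum, by 0.6 kcal/mol, which counts as about the same. For the next single point, in electronic energy in the gas phase, the change from B3LYP-D3(BJ)/def2-SVP to PBE0-D3(BJ)/def2-TZVP//B3LYP-D3(BJ)/def2-SVP raises the barrier, counted from the reactant at its lowest located minimum, by 1.7 kcal/mol. The two remaining single points differ from each other in basis set alone. In the first of them, in electronic energy in the gas phase, the change from B3LYP-D3(BJ)/def2-SVP to ωB97X-D/6-311+G(d,p)//B3LYP-D3(BJ)/def2-SVP raises the barrier, counted from the reactant at its lowest located minimum, by 2.4 kcal/mol. In the second, in electronic energy in the gas phase, the change from B3LYP-D3(BJ)/def2-SVP to ωB97X-D/def2-TZVP//B3LYP-D3(BJ)/def2-SVP raises the barrier, counted from the reactant at its lowest located minimum, by 2.1 kcal/mol. Now the barriers themselves: on the geometries optimised at B3LYP-D3(BJ)/def2-SVP, the saddle point's and those of the minima on both sides, the barrier in electronic energy above the reactant at its lowest located minimum in the gas phase comes to 11.0 kcal/mol at B3LYP-D3(BJ)/def2-SVP, 9.9 kcal/mol at B3LYP/6-31G(d), 10.4 kcal/mol at B3LYP/def2-SVP, 12.7 kcal/mol at PBE0-D3(BJ)/def2-TZVP, 13.4 kcal/mol at ωB97X-D/6-311+G(d,p) and 13.1 kcal/mol at ωB97X-D/def2-TZVP.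

The other side of the step is the pair `C[C@]1(CO)C=NC=CC1` and `N#N`. Set against the reactant, this pair has a reaction energy in electronic energy between the separate, relaxed molecules of the two sides at B3LYP-D3(BJ)/def2-SVP in the gas phase that comes to -28.2 kcal/mol. The next two single points yield a reaction energy in electronic energy between the separate, relaxed molecules of the two sides at B3LYP/6-31G(d)//B3LYP-D3(BJ)/def2-SVP in the gas phase that comes to -32.0 kcal/mol and a reaction energy in electronic energy between the separate, relaxed molecules of the two sides at B3LYP/def2-SVP//B3LYP-D3(BJ)/def2-SVP in the gas phase that comes to -33.9 kcal/mol. The one after them yields a reaction energy in electronic energy between the separate, relaxed molecules of the two sides at PBE0-D3(BJ)/def2-TZVP//B3LYP-D3(BJ)/def2-SVP in the gas phase that comes to -24.9 kcal/mol. The remaining two yield a reaction energy in electronic energy between the separate, relaxed molecules of the two sides at ωB97X-D/6-311+G(d,p)//B3LYP-D3(BJ)/def2-SVP in the gas phase that comes to -31.5 kcal/mol and a reaction energy in electronic energy between the separate, relaxed molecules of the two sides at ωB97X-D/def2-TZVP//B3LYP-D3(BJ)/def2-SVP in the gas phase that comes to -33.3 kcal/mol.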